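You begin with a ring of four reacting atoms, the one at the saddle point of this step: `CC(=C\O)/[CH:1]=[N:5]/C.O=[CH2:7]>>C/C(=C\O)[CH2:1][N:5](C)[CH:7]=O`. In this step, as in every member of its class, a carbon-hydrogen bond forms, a carbon-nitrogen bond forms, a carbon-hydrogen bond breaks and a carbon-nitrogen double bond becomes a single bond; the members are steps that start from two molecules, all from a public data set and recomputed here. The sorting looks at the changing bonds and at which of them share an atom, at nothing beyond in the molecules; the members hold up to 9 non-hydrogen atoms. Which atoms make up that ring at the saddle point? They are C1, N5, C7 and H7. What are the two molecules that bring them? The one drawn as `C/[N:5]=[CH:1]/C(C)=C/O` is an imine. Its C1 carries one hydrogen and is double-bonded to N5, and N5 bears a methyl group. The other substituent on C1 is an unlabelled carbon with a methyl group of its own, and that carbon is double-bonded to a further carbon bearing a hydroxyl group, which makes this end of the molecule an enol. The second molecule, `[CH2:7]=O`, is formaldehyde: C7 is double-bonded to oxygen and carries two hydrogens, and one of them is H7. Now, what changes between these named atoms? On the formaldehyde side, C7-H7 breaks. On the imine side, C1-H7 forms at the carbon end of the double bond, N5-C7 forms at the nitrogen end, and C1-N5 drops to a single bond. What is new in the product, `C/C(=C\O)[CH2:1][N:5](C)[CH:7]=O`? C1 is now a methylene carbon, with the former H7 as its second hydrogen, and N5 now bears C7 as a formyl group, which makes the nitrogen part of an amide. The two barriers are taken from the separated molecules; one level serves throughout, B3LYP-D3(BJ)/def2-SVP, for geometries and harmonic frequencies too; free energies are for ideal gases at 1 atm each, 298.15 K; in this class two molecules meet at the saddle point. To the electronic barrier are added the changes in zero-point energy and thermal enthalpy and the entropy term, which is minus the temperature times the change in entropy. +11.7 kcal/mol: that is the correction of this step, whose barrier is 40.5 kcal/mol in electronic energy and 52.2 kcal/mol in free energy. The entropy term alone comes to +12.7 kcal/mol: at the saddle point two molecules move as one unit, and free motion has turned into vibration. 31 steps of the class are counted: their median correction is +11.3 kcal/mol, and four of five run from +10.3 kcal/mol to +13.1 kcal/mol; this step's correction lies inside that range. The rule to carry over: electronic barrier plus 11.3 kcal/mol gives the barrier in free energy, within 1.8 kcal/mol for at least four in five counted steps. For this step the sum is 51.8 kcal/mol, the computed barrier 52.2 kcal/mol: a gap of 0.4 kcal/mol, inside the margin.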